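`FC(F)(F)c1ccc(/[CH:5]=[CH:2]/[CH2:4][SiH3:9])cc1>>FC(F)(F)c1ccc([C@@H:5]([CH:2]=[CH2:4])[SiH3:9])cc1`

`c1coc(/[CH:5]=[CH:2]/[CH2:4][SiH3:9])c1>>c1coc([C@@H:5]([SiH3:9])[CH:2]=[CH2:4])c1`

The two reactions drawn here belong to one class: read from left to right, each is a 1,3-silyl shift of an allylsilane.

Both reactions start from an allylsilane with the same three-carbon chain: C4 is a methylene carbon bearing the silyl group at Si9, and C4 is joined by a single bond to C2, which is joined by a double bond to C5. Si9 carries three hydrogens. C2 and C5 each hold one hydrogen, and the double bond is drawn trans. In both reactions the Si9-C5 bond forms and the Si9-C4 bond breaks, so the silyl group passes from one end of the chain to the other. In the same step, C4-C2 rises to a double bond and C2-C5 drops to a single bond. The one group that is changed sits on C5, an atom that gains a bond to silicon. In the 4-(trifluoromethyl)phenyl member it is a six-membered benzene ring joined to C5, with the trifluoromethyl group on the ring carbon opposite that link. In the 2-furyl member it is a five-membered furan ring, joined to C5 through the ring carbon next to the oxygen. Each product is again an allylsilane: C5 bears hydrogen, silicon, the ring and a vinyl group made of C2 and C4, with a terminal methylene at C4, and C5 is drawn as a stereocentre.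

No structure is optimised anew for either level: the geometries are those of B3LYP-D3(BJ)/def2-SVP; every barrier below is an electronic energy in the gas phase; gaps of 1.0 kcal/mol or less are left uncalled; the zero of both barriers is the reactant at its lowest located minimum.

The 4-(trifluoromethyl)phenyl member's barrier stands at 47.5 kcal/mol and the 2-furyl member's at 48.6 kcal/mol at B3LYP-D3(BJ)/def2-SVP; the 4-(trifluoromethyl)phenyl member's is the lower by 1.1 kcal/mol.

At B3LYP-D3(BJ)/def2-TZVP, the 4-(trifluoromethyl)phenyl member has a barrier of 46.2 kcal/mol and the 2-furyl member one of 47.3 kcal/mol, a gap of 1.1 kcal/mol with the 4-(trifluoromethyl)phenyl member as the lower.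

Between B3LYP-D3(BJ)/def2-SVP and B3LYP-D3(BJ)/def2-TZVP the two barriers move by -1.3 kcal/mol (the 4-(trifluoromethyl)phenyl member) and -1.3 kcal/mol (the 2-furyl member); the gap, the 2-furyl member's barrier less the 4-(trifluoromethyl)phenyl member's, stays at +1.1 kcal/mol: no move, to the tenth.

Over 245 counted pairs, made of 186 reactions of this class, a single barrier moves by a median of 1.3 kcal/mol, the gap of a pair by a median of 0.1 kcal/mol, signs left aside; eight of ten gaps keep within 0.4 kcal/mol; among the 158 pairs with a called gap at B3LYP-D3(BJ)/def2-SVP the order is the same at B3LYP-D3(BJ)/def2-TZVP for 149, the other way round for none and too close to call for 9; this pair is among those counted.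

As for a further pair of this class, what the gap is at B3LYP-D3(BJ)/def2-SVP serves as the estimate at B3LYP-D3(BJ)/def2-TZVP, and 0.4 kcal/mol is what eight of ten keep within; against a gap's 0.1 kcal/mol, a barrier's own median move is 1.3 kcal/mol: twice as much or more; these numbers leave aside how near either level comes to the truth.

The gap of this pair moves by 0.0 kcal/mol, which lies within the 0.4 kcal/mol of eight in ten; the pair's order holds: the 4-(trifluoromethyl)phenyl member has the lower barrier at B3LYP-D3(BJ)/def2-SVP and at B3LYP-D3(BJ)/def2-TZVP.

How often such an estimate holds was counted on some computed cases of the class; for further cases it may hold less often.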